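The forecaster's opening thought concerned one drawn reaction: `C(CC1CCN(Cc2ccccc2)CC1)N(Cc1c2c(c(O)cc1)nccc2)C[C:1]#[CH:4].C(c1ccc(F)cc1)[N:3]=[N+:7]=[N-:9]>>C(c1ccccc1)N1CCC(CCN(Cc2ccc(c3c2cccn3)O)C[c:1]2[n:3]([n:7][n:9][cH:4]2)Cc2ccc(cc2)F)CC1`. The reaction is a cycloaddition of an azide to a terminal alkyne that gives the 1,5-triazole. Reading the drawing, C4-N9 forms and C1-N3 forms. The forecaster was given the structures, the bonds that change, the method and the questions, and no number.

What has to be known before anyone names a barrier? The forecaster thought that neither partner was strongly activated. It reasoned that the alkyne was an ordinary unconjugated one, and it judged that the para fluorine lay too far away to matter. The forecaster expected the electronic demand to resemble that of a small alkyl azide with a small alkyne. The forecaster argued that much of the barrier would be the cost of distorting both partners. It expected a further small cost from contact between the partners that would be partly lost as they aligned. It reasoned that the large flexible substrate could keep much of that contact at the saddle point. The forecaster judged that placing the two substituents next to each other would add a small penalty.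

And the two forming bonds, how would they compare? The forecaster expected C1-N3 to be the less advanced bond, since the substituents on C1 and N3 should repel each other. It thought that the terminal carbon C4 could approach the end nitrogen N9 more closely.

A sceptic asks next what any number here rests on. A neural network potential named OrbMol v2 gave both geometries and energies. The potential mimics ωB97M-V with def2-TZVPD. Energies and geometries both include a correction from a small network taught on related steps at the potential's target DFT level. Barriers are counted from the complex of the two partners, in gas-phase electronic energy.

How high, then, is the climb? The calculation yields a barrier of 22.9 kcal/mol. The blind forecast of 24.0 kcal/mol for the barrier proved 1.1 kcal/mol too high. The barrier starts from a single conformer and arrangement of the partners, and a lower one may exist.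

And what separates the two sides in energy? Next comes a -70.1 kcal/mol reaction energy from the first minimum to the last.

The energies leave the geometry open, and a definition has to come before any bond can be judged. Wiberg bond orders and charges were computed with GFN2-xTB.

How far have the two new bonds formed at the transition state? For these two, the computed structure has C4-N9 with a bond order of 0.30 in the transition structure and C1-N3 with a bond order of 0.23. What of the bonds inside the partners? The same structure has C4-C1 with a bond order of 2.57, N3-N7 with a bond order of 1.47 and N7-N9 with a bond order of 2.05.

Distances need a yardstick, so the product comes next. Its new ring has C4-N9 of length 1.36 Å at the path's end and C1-N3 measuring 1.35 Å at the end of the path.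

What remains is the pair of distances at the saddle point. The terminal carbon and the end nitrogen stand apart with C4-N9 measuring 2.10 Å at the saddle point. The forecast of 2.08 Å for C4-N9 was 0.02 Å too short.

The last distance to ask about joins the other two reacting atoms, and the computed structure has a C1-N3 length of 2.18 Å at the saddle. The guess of 2.24 Å for C1-N3 proved 0.06 Å too long.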